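`C[SiH:8](C)[CH2:1]/[CH:7]=[CH:6]/c1ccc(C#N)cc1`

As drawn, silicon atom Si8 bears two methyl groups and one hydrogen and is bonded to the methylene carbon C1, while the alkene carbon C6, at the other end of the three-carbon unit, bears one hydrogen and a para-cyanophenyl ring: `C[SiH:8](C)[CH2:1]/[CH:7]=[CH:6]/c1ccc(C#N)cc1>>C[SiH:8](C)[C@H:6](c1ccc(C#N)cc1)[CH:7]=[CH2:1]`.

The step drawn here, read from left to right, is a 1,3-silyl shift of an allylsilane.

The left-hand molecule holds three carbons in a row, C1, C7 and C6. C1 is joined to Si8 and to C7 by single bonds. C7 bears one hydrogen and is joined to C6 by a double bond drawn with trans geometry: the silylmethyl unit on C7 and the aryl ring on C6 stand on opposite sides of it. The aryl ring is a six-membered carbon ring with the cyano group para to its point of attachment at C6, and none of its bonds appears among those that change. Four bonds change between the two sides of the arrow. The Si8-C6 bond forms and the Si8-C1 bond breaks. C1-C7 rises to a double bond, and C7-C6 drops to a single bond. The two methyl groups and the hydrogen on silicon stay in place, as does the hydrogen on C7. The product has a terminal vinyl group, with C1 as its methylene end. C6 now bears Si8, C7, the aryl ring and one hydrogen, four different substituents, and it is drawn as a stereocentre of one defined configuration.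

Both barriers count from the reactant at its lowest located minimum, at B3LYP-D3(BJ)/def2-SVP in the gas phase, with geometries and harmonic frequencies of that level; in this class one molecule passes through the saddle point. Zero-point energy is what a molecule's vibrations keep at absolute zero; a barrier takes in its change from starting point to saddle point. 46.2 kcal/mol in electronic energy, 45.3 kcal/mol with zero-point energy: a correction of -0.9 kcal/mol. Four in five of 145 counted reactions of the class show a correction from -1.3 kcal/mol to -0.9 kcal/mol, median -1.1 kcal/mol. What to try on a further reaction of the class: take off 1.1 kcal/mol, allow a margin of 0.2 kcal/mol; at least four cases in five stayed inside that. Here: 45.1 kcal/mol with the median correction, 45.3 kcal/mol by the calculation: 0.2 kcal/mol apart, inside the margin.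

How often such an estimate holds was counted on some computed cases of the class; for further cases it may hold less often.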